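`FC(F)(F)[C:7]([CH:8]=[CH2:9])=[CH2:5].O=C1OCC[C:2]1=[CH2:1]>>O=C1OCC[C@@:2]12[CH2:9][CH:8]=[C:7](C(F)(F)F)[CH2:5][CH2:1]2`

`C[C:7]([CH:8]=[CH2:9])=[CH2:5].O=C1OCC[C:2]1=[CH2:1]>>C[C:7]1=[CH:8][CH2:9][C@@:2]2(CCOC2=O)[CH2:1][CH2:5]1`

Read from left to right, both reactions drawn here are of one class: each is a Diels-Alder reaction.

One group separates the two drawings: the trifluoromethyl member has a trifluoromethyl group on C7 of the diene, and the methyl member has a methyl group on that carbon. The diene of each member is an open chain of four carbons, C5, C7, C8 and C9, drawn with double bonds at C7-C5 and C9-C8. The partner is the same molecule in both reactions: a cyclic ester with five ring atoms, which serves as the dienophile. C2 is a ring carbon next to the ester carbonyl, and C1 is a methylene carbon outside the ring, double-bonded to C2.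

Two bonds form in each reaction: C9-C2 and C5-C1. No bond breaks. C2-C1 drops to a single bond. C7-C5 drops to a single bond. C9-C8 drops to a single bond. C8-C7 rises to a double bond. C7 is an inner carbon of the diene and takes part in neither new bond. It stands next to C5, a carbon that does.

Each product is a spiro compound. A new six-membered carbon ring runs through C2, C9, C8, C7, C5 and C1, and C2 is shared with the untouched ester ring. The varied group ends up on C7, at one end of the ring's double bond.

Two barriers that lie 1.0 kcal/mol or less apart count as too close to call; all barriers here are electronic energies from one level, B3LYP-D3(BJ)/def2-SVP; the geometries come from the gas phase for both media; a barrier means, for both members, the height above the separated molecules. The members are compared by their endo transition states, and the exo ones are left out.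

The barriers in the gas phase are 9.5 kcal/mol for the trifluoromethyl member and 10.4 kcal/mol for the methyl member; with 0.9 kcal/mol between the two, the barriers are too close to call.

For the trifluoromethyl member the barrier in a conductor-like polarizable continuum model of toluene is 9.0 kcal/mol, for the methyl member it is 10.6 kcal/mol: the trifluoromethyl member has the lower barrier, by 1.6 kcal/mol.

From the gas phase to the conductor-like model of toluene the trifluoromethyl member's barrier moves by -0.5 kcal/mol and the methyl member's by +0.2 kcal/mol; the gap between the two, counted as the methyl member's barrier less the trifluoromethyl member's, changes from +0.9 kcal/mol to +1.6 kcal/mol, by 0.7 kcal/mol.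

With 3,493 pairs of 3,736 reactions of this class counted, by size, the median move is 0.4 kcal/mol for a barrier and 0.2 kcal/mol for a gap, and eight gaps of ten move by 0.5 kcal/mol or less; the order that is called in the gas phase, in 2,041 pairs, stands in the conductor-like model of toluene in 1,891, is turned round in none and is too close to call in 150; this pair is among those counted.

Where a further pair of the class comes in, the gap in the conductor-like model of toluene is usually found within 0.5 kcal/mol of the gap in the gas phase; the barriers themselves move at least twice as far: 0.4 kcal/mol in the median against 0.2 kcal/mol; what is counted is what the change of medium does to a pair's gap, not the error of the continuum model.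

For this pair the gap's move is 0.7 kcal/mol: beyond the 0.5 kcal/mol that covers eight cases of ten; in the gas phase the two are too close to call; in the conductor-like model of toluene the trifluoromethyl member has the lower barrier.

How often such an estimate holds was counted on some computed cases of the class; for further cases it may hold less often.

B3LYP-D3(BJ)/def2-SVP puts the gas-phase barriers too low: on the same geometries ωB97M-V/def2-TZVP gives 17.0 kcal/mol for the trifluoromethyl member and 17.9 kcal/mol for the methyl member.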